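I start with what is drawn. The dipole `N#C[C:1]#[N+:7][O-:8]` carries a cyano group on C1, and C1 is tied to N7, which bears the oxide oxygen O8. The alkene `C/[CH:6]=[CH:3]\C#N` has a cyano group on C3 and a methyl group on C6, both on the same side of the double bond. The product `C[C@@H:6]1[O:8][N:7]=[C:1](C#N)[C@@H:3]1C#N` is a ring of five atoms. C1-C3 forms. O8-C6 forms. C3-C6 drops to a single bond, and C1-N7 drops to a double bond. That is the whole step.

Now the estimate from the structures alone. The forecaster reasoned that the cyano group on C1 drains the dipole of electron density. It reasoned, mistakenly, that the alkene is also depleted at C3 and only weakly enriched at C6, when in fact the cyano group on C3 makes C6 the electron-poor end. From that mistaken premise the forecaster judged that the oxygen would pair naturally with the cyano-bearing carbon, so that the pairing drawn here should be the less favourable one. The barrier should therefore lie above that of the same dipole with a simple alkene, and the cis groups were expected to add to it. For the reaction energy, the forecaster argued that trading pi bonds for two new sigma bonds should release a lot of energy, and that the neighbouring substituents should take some of it back.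

I need a convention before any number: barriers are counted from the separated molecules; unless something else is named they are given in electronic energy, in the gas phase, at ωB97M-V/def2-TZVP//B3LYP-D3(BJ)/def2-SVP. At the saddle point I find a barrier of 14.9 kcal/mol in electronic energy above the separated molecules at ωB97M-V/def2-TZVP//B3LYP-D3(BJ)/def2-SVP in the gas phase. On the height of the step, the blind forecast of 13.0 kcal/mol for the barrier in electronic energy above the separated molecules at ωB97M-V/def2-TZVP//B3LYP-D3(BJ)/def2-SVP in the gas phase was 1.9 kcal/mol too low, which counts as a hit. The blind forecast of -43.0 kcal/mol for the reaction energy in electronic energy between the separate, relaxed molecules of the two sides at ωB97M-V/def2-TZVP//B3LYP-D3(BJ)/def2-SVP in the gas phase was 2.1 kcal/mol too high.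

Next I walk through the kinds of energy. With the vibrations at rest included, going from electronic energy to electronic energy with zero-point energy at B3LYP-D3(BJ)/def2-SVP in the gas phase moves the barrier, counted from the separated molecules, by 0.2 kcal/mol, which counts as about the same. One step on, going from electronic energy to enthalpy at B3LYP-D3(BJ)/def2-SVP in the gas phase moves the barrier, counted from the separated molecules, by 0.3 kcal/mol, which counts as about the same. Then comes the free energy, where going from electronic energy to free energy (harmonic, 1 atm) at B3LYP-D3(BJ)/def2-SVP in the gas phase raises the barrier, counted from the separated molecules, by 11.0 kcal/mol. Treating the soft vibrations differently leaves me with a barrier of 26.4 kcal/mol in free energy (low modes after Grimme, 1 atm) above the separated molecules at ωB97M-V/def2-TZVP//B3LYP-D3(BJ)/def2-SVP in the gas phase. The standard state for dissolved species fixes every species at a concentration of one mole per litre in place of a pressure of one atmosphere. With that choice the calculation has a barrier of 24.5 kcal/mol in free energy (low modes after Grimme, 1 M) above the separated molecules at ωB97M-V/def2-TZVP//B3LYP-D3(BJ)/def2-SVP in the gas phase.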